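Take a look at the drawing, all of you: `[H]/N=[CH:7]\[C:9](=C)/[C:8](C)=[N:5]/O>>[H]/N=[CH:7]\[N:5](O)[C:8](C)=[C:9]=C`. What sits on the reacting atoms? C9 carries a methylene end and has two further neighbours, C7 and C8. C7 is the carbon of an imine group, and that imine group stays attached to C7 on both sides of the arrow. C8 carries a methyl group and is double-bonded to N5, and N5 bears the hydroxyl group.

Now compare the right-hand side. N5 carries C7, C8 and the hydroxyl group, and C8 carries the methyl group and is an end carbon of an allene, with C9 bonded to the methylene end. Which bonds have to change, then? C7-N5 forms and C9-C7 breaks. C8-C9 rises to a double bond, and C8-N5 drops to a single bond. At the transition state these reacting atoms form a ring of four atoms: C7, C9, C8 and N5.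

What would you expect from the structures alone? Let me give you what a forecaster expected from them. The forecaster pictured a shift of C7 from C9 to N5 across C8. It argued that such a shift should be costly. It reasoned that C7 would have to bridge C9 and N5 with poor orbital overlap. It reasoned that the conjugation of the reactant would be lost as well. The forecaster judged that these two costs would set the height of the barrier, and it guessed a figure for that height. The forecaster reasoned that the step would cost energy overall, so the transition state should lie late, with the allene largely formed and the new bond advanced. What about the timing? The forecaster reasoned that C7 had to loosen from C9 before it could reach N5. C9-C7 should therefore stretch first, with C7-N5 closing only near the end. The forecaster expected one continuous stage with no intermediate.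

Now let us walk along the path and see what the calculation has to say. Energies are given in electronic energy at B3LYP-D3(BJ)/def2-SVP in the gas phase, unless something else is named, and a barrier is counted from the minimum at the reactant end of the path. One more convention for what follows: bond orders are Wiberg bond orders in the IAO basis and charges are IAO charges.

Start with the two bonds at the moving carbon, C7-N5 and C9-C7. 1% into the stretch of the path in which the bonds change, the electronic energy at B3LYP-D3(BJ)/def2-SVP in the gas phase stands at 19.4 kcal/mol above the minimum at the reactant end of the path; C7-N5 is 2.27 Å long (bond order 0.06), C9-C7 is 1.53 Å long (0.96).

Where is the top of the climb? The transition state lies at 52% of the stretch of the path in which the bonds change. What do those two bonds look like there? 52% into the stretch of the path in which the bonds change, the electronic energy at B3LYP-D3(BJ)/def2-SVP in the gas phase stands at 73.3 kcal/mol above the minimum at the reactant end of the path; C7-N5 is 1.65 Å long (bond order 0.68), C9-C7 is 1.92 Å long (0.49). The climb to that point is a barrier in electronic energy above the minimum at the reactant end of the path at B3LYP-D3(BJ)/def2-SVP in the gas phase that comes to 73.3 kcal/mol, and beside it stands a barrier in electronic energy above the minimum at the reactant end of the path at ωB97M-V/def2-TZVP//B3LYP-D3(BJ)/def2-SVP in the gas phase that comes to 77.3 kcal/mol. On the height of that climb, the blind forecast of 52.0 kcal/mol for the barrier in electronic energy above the minimum at the reactant end of the path at B3LYP-D3(BJ)/def2-SVP in the gas phase lies 21.3 kcal/mol under the calculated value. As for where the saddle point sits among the bond changes, the blind forecast that the transition state would be late does not hold: judged by how far the bond changes have come, the transition state is central.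

Do the two bonds change together or one after the other? C7-N5 is half changed at 47% of the stretch of the path in which the bonds change, and C9-C7 is half changed at 52% of that stretch. The blind forecast that C9-C7 would change before C7-N5 along the path is one that the numbers lean against: they put C7-N5 ahead, though not by enough on every measure for a firm call. And how many stages does the path have? The forecast that the path would run in one stage holds: the path has a single stage.

On the other side of the saddle, keep your eye on the same two bonds. 99% into the stretch of the path in which the bonds change, the electronic energy at B3LYP-D3(BJ)/def2-SVP in the gas phase stands at 32.9 kcal/mol above the minimum at the reactant end of the path; C7-N5 is 1.44 Å long (bond order 0.98), C9-C7 is 2.66 Å long (0.01). Note that at 99% of that stretch the path is not yet at its end: the energy there lies 8.0 kcal/mol above the minimum at the product end of the path. The calculation gives a reaction energy in electronic energy between the minima at the two ends of the path at B3LYP-D3(BJ)/def2-SVP in the gas phase that comes to 24.9 kcal/mol.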